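Start with what stands on the reacting atoms. The azide is `COc1ccc([N:8]=[N+:5]=[N-:7])cc1`, and its chain of three nitrogens runs N8, N5, N7. N8 carries a benzene ring, and a methoxy group stands on that ring in the para position to N8. N5, in the middle of the chain, bears the formal positive charge. N7, at the open end, bears the formal negative charge and carries no substituent.

The partner is `C1[CH:2]=[CH:3]1`, a ring of three carbon atoms with one double bond. That double bond joins C2 and C3. Each of these two carbons carries one hydrogen, and each is bonded to the third ring carbon, an unlabelled methylene carbon with two hydrogens. The ring has no substituent.

The two ends of the nitrogen chain add across the double bond. N8-C2 forms and N7-C3 forms in the same step, and the reacting atoms make a ring of five atoms at the transition state. In that step C2-C3 drops to a single bond and N8-N5 drops to a single bond. As drawn, no bond breaks.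

The product is `COc1ccc([N:8]2[N:5]=[N:7][C@H:3]3C[C@@H:2]23)cc1`. It has a five-membered ring of three nitrogens and two carbons, fused to a three-membered ring of carbons. C2 and C3 are the two atoms that the rings share. The benzene ring with its methoxy group stays on N8, which is now bonded to N5 and C2 as well. N5 and N7 are joined by a double bond as drawn, and N7 is bonded to C3. C2 and C3 each keep their hydrogen, and the methylene carbon stays in the three-membered ring, bridging C2 and C3.

52 reactions that we have computed ourselves make up a card of this reaction's class: each, as drawn, a 1,3-dipolar cycloaddition of an azide to an alkene, each with a path that joins its two ends; all of them pair an azide with a cyclopropene. The level is ωB97M-V/def2-TZVP//B3LYP-D3(BJ)/def2-SVP in the gas phase, the energies are electronic, and a barrier counts from the separated molecules. From 13.7 kcal/mol to 15.8 kcal/mol run the middle eight tenths of the card's barriers; the median of all is 14.8 kcal/mol. With each member left out in turn, the median of the others misses its barrier by 0.9 kcal/mol on the mean and comes within two kcal/mol for 90% of them. This reaction's own estimate, made without it, is 14.8 kcal/mol. The calculation gives a barrier of 14.2 kcal/mol. Among the card's barriers this one lies inside the span that holds eight of ten. The estimate came out 0.6 kcal/mol too high, a miss about as large as the card's mean error of 0.9 kcal/mol. At the saddle point, for N8-C2 eight of ten of the card's reactions have 2.21 Å to 2.31 Å, the card estimates 2.25 Å, and the calculation gives 2.24 Å; for N7-C3 eight of ten of the card's reactions have 2.19 Å to 2.26 Å, the card estimates 2.23 Å, and the calculation gives 2.24 Å. Judged by how far the bond changes have come, the transition state is early.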